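Bonds to make and break, by the labels in `N[C:2](O)=[O:1].C=[CH:3][N:6](C)C>>C=[CH:3][O:1][C@:2](N)(O)[N:6](C)C`: N6-C2 and C3-O1 form, N6-C3 breaks. A class means here the same pattern of bonds that form, break or change their order, between the same elements; its members are steps of two public data sets, computed anew. On top of those, C2-O1 drops to a single bond.

Now the molecules, for later me. The left one is carbamic acid. C2 is its carbonyl carbon and carries three things: the doubly bonded O1, an amino group and a hydroxyl group. The right one is an enamine, a vinyl group on a tertiary amine nitrogen. N6 holds two methyl groups and C3. C3 holds one hydrogen, N6 and the double bond to a terminal methylene carbon, which carries no label. Every species here is neutral as drawn, with no formal charges on either side.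

What stays put matters too. The amino and hydroxyl groups remain on C2, the two methyl groups remain on N6, the carbon-carbon double bond remains a double bond, and no hydrogen passes from one molecule to the other. Two molecules go in and one comes out.

At the saddle point the reacting atoms form a ring of four: C2, O1, C3 and N6.

The product has two new links. C3-O1 makes O1 a vinyl ether oxygen, bonded to C2 on its other side. N6-C2 leaves N6 bearing C2 and its two methyl groups. C2 is now a saturated stereocentre, drawn with a defined configuration, with four substituents: O1, N6, the amino group and the hydroxyl group.

Counted from the separated molecules: electronic energies, gas phase, geometries from B3LYP-D3(BJ)/def2-SVP throughout. Between M06-2X/def2-TZVP and ωB97M-V/def2-TZVP this step's barrier moves by -0.9 kcal/mol: from 63.3 kcal/mol to 62.4 kcal/mol. That move has a median of -1.0 kcal/mol in its class (121 steps computed alike) and runs from -2.4 kcal/mol to -0.1 kcal/mol in eight of ten: this step lies inside that span. In eight of ten or more of these steps the class's median, added to the barrier at M06-2X/def2-TZVP, gave the barrier at ωB97M-V/def2-TZVP to within 1.4 kcal/mol: on a next step of the class computed alike allow for that much. On this step itself 63.3 kcal/mol with the median added gives 62.3 kcal/mol, 0.1 kcal/mol from the 62.4 kcal/mol at ωB97M-V/def2-TZVP: within that allowance; taken as it is, the barrier at M06-2X/def2-TZVP misses that at ωB97M-V/def2-TZVP by 0.9 kcal/mol; this step is itself among the 121 steps counted.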